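Start with what the forecaster could see, and what not. It had the two drawn structures, the bonds that change, the method and the question; it had no number from the calculation. You are in the same position for the next few minutes, so look at the drawing with me: `N[CH:8]1[CH2:5][CH:7]1C/[CH:1]=[CH:9]\O>>N/[CH:8]=[CH:5]/[CH:7]1C[CH:1]1[CH2:9]O`.

What is in the reactant `N[CH:8]1[CH2:5][CH:7]1C/[CH:1]=[CH:9]\O`? A three-membered ring made of C8, C5 and C7, with the amino group on C8. C7 also bears a methylene group, and that methylene group is bonded to C1. C1 and C9 share a double bond, and C9 bears the hydroxyl group. What has to happen? C5-H5 breaks and C8-C7 breaks, which opens the old ring. C9-H5 forms and C7-C1 forms. C7, the methylene carbon and C1 are then joined all round, so a new three-membered ring closes in the product `N/[CH:8]=[CH:5]/[CH:7]1C[CH:1]1[CH2:9]O`. In the drawing C8-C5 rises to a double bond, and C9-C1 drops to a single bond. At the transition state the reacting atoms form a ring of six atoms.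

How did the forecast go from here? The forecaster pictured the small ring as standing in for the double bond of an ene partner. It reasoned that a single bond is harder to use up than a double bond, and it expected the building of a new three-membered ring to add further cost. The barrier should therefore lie above that of an ordinary ene reaction, in the forecaster's view. The amino group was expected to help by supporting positive character at C8, while the forecaster thought that the hydroxyl group would help less. The forecaster judged that opening one small ring and closing another would leave the energies of the two ends close to each other, and from that it inferred a transition state in the middle of the path. For a hydrogen passed round such a ring it expected C5-H5 to be stretched somewhat beyond its normal length. The forecaster thought that C7-C1 would stand at a distance usual for a partly made bond between two carbons.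

Now the calculation, beginning with geometry. Where is the hydrogen? The bond that gives it up starts with a C5-H5 distance of 1.09 Å at the reactant end of the path, and the optimised saddle point has a C5-H5 distance of 1.30 Å at the transition state. The forecast of 1.35 Å for C5-H5 came out 0.05 Å too long, which counts as a hit. And the bond that closes the new ring? The same structure shows a C7-C1 distance of 2.10 Å. For this second distance, the forecast of 2.20 Å for C7-C1 came out 0.10 Å too long, which counts as a hit.

How far have the bonds come? A word on definitions: bond orders are Wiberg bond orders in the IAO basis and charges are IAO charges, at B3LYP-D3(BJ)/def2-SVP. By that count, C8-C7 has covered 74% of the way to its product bond order at the transition state, and C5-H5 has covered 41% of the way to its product bond order. For the pair that forms, C7-C1 has covered 46% of the way to its product bond order, and C9-H5 has covered 37% of the way to its product bond order. Over all of them, on average the four forming and breaking bonds stand at 49% of their change in bond order. As to where the saddle point lies on the path, the blind forecast that the transition state would be central holds: this is a central transition state.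

What remains is the height. For the energies, the level is ωB97M-V/def2-TZVP//B3LYP-D3(BJ)/def2-SVP in the gas phase and the energies are given in electronic energy, unless something else is named; a barrier is counted from the minimum at the reactant end of the path. Between its two ends the step has a reaction energy in electronic energy between the minima at the two ends of the path at ωB97M-V/def2-TZVP//B3LYP-D3(BJ)/def2-SVP in the gas phase that comes to 0.4 kcal/mol. The climb to the saddle point is a barrier in electronic energy above the minimum at the reactant end of the path at ωB97M-V/def2-TZVP//B3LYP-D3(BJ)/def2-SVP in the gas phase that comes to 73.3 kcal/mol. Set against that figure, the blind forecast of 38.0 kcal/mol for the barrier in electronic energy above the minimum at the reactant end of the path at ωB97M-V/def2-TZVP//B3LYP-D3(BJ)/def2-SVP in the gas phase came out 35.3 kcal/mol too low.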